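`Br[C:4]#[N+:6][O-:2].CC[C:3](C=O)=[CH2:1]>>CC[C@@:3]1(C=O)[O:2][N:6]=[C:4](Br)[CH2:1]1`

`Br[C:4]#[N+:6][O-:2].O=C[C:3](Cl)=[CH2:1]>>O=C[C@@:3]1(Cl)[O:2][N:6]=[C:4](Br)[CH2:1]1`

As drawn, from left to right, either reaction is a 1,3-dipolar cycloaddition of a nitrile oxide to an alkene.

The ethyl member and the chloro member share one nitrile oxide, in which C4 bears a bromine atom and is triply bonded to N6, and N6 is bonded to O2. As drawn, N6 has the formal positive charge and O2 the formal negative one. The two members also share the frame of the alkene: a terminal methylene carbon, C1, doubly bonded to C3, and an aldehyde group attached to C3. In each reaction two bonds form, C4-C1 and O2-C3, joining the two ends of the nitrile oxide to the two ends of the alkene. No bond is lost outright: C1-C3 drops to a single bond, and C4-N6, triple in the reactant, is drawn as a double bond in the product. The one group that is changed sits on C3: an ethyl group in the ethyl member, a chlorine atom in the chloro member. It is attached directly to a reacting atom, the one that receives the new bond to O2. Each product is a ring of five atoms, running through C3, O2, N6, C4 and C1, with the bromine atom on C4. In that ring, C3 bears the aldehyde group and the changed group, and is drawn as a stereocentre of one configuration.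

One set of geometries, from B3LYP-D3(BJ)/def2-SVP, serves both levels; a gap is called only where it is larger than 1.0 kcal/mol; all barriers here are electronic energies in the gas phase; the two barriers have the same kind of zero: the separated molecules.

At B3LYP-D3(BJ)/def2-SVP the barrier is 4.2 kcal/mol for the ethyl member and 2.3 kcal/mol for the chloro member; the chloro member's is the lower by 1.9 kcal/mol.

The ethyl member's barrier stands at 9.5 kcal/mol and the chloro member's at 7.9 kcal/mol at ωB97M-V/def2-TZVP; the gap is 1.6 kcal/mol, and the lower barrier is the chloro member's.

Going from B3LYP-D3(BJ)/def2-SVP to ωB97M-V/def2-TZVP, the barrier of the ethyl member moves by +5.3 kcal/mol, that of the chloro member by +5.6 kcal/mol: the gap (the chloro member's barrier less the ethyl member's) goes from -1.9 kcal/mol to -1.6 kcal/mol and so moves by 0.3 kcal/mol.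

For the 781 pairs counted in this class, which 884 reactions make up, a single barrier moves by a median of 4.8 kcal/mol, the gap of a pair by a median of 0.3 kcal/mol, signs left aside; eight of ten gaps stay within 0.6 kcal/mol; counted over the 445 pairs whose gap is called at B3LYP-D3(BJ)/def2-SVP: the same order at ωB97M-V/def2-TZVP in 409, the other order in none, too close to call in 36; the count takes in this pair too.

If a further pair of this class is in question, the gap at ωB97M-V/def2-TZVP is estimated as the gap at B3LYP-D3(BJ)/def2-SVP, plus or minus 0.6 kcal/mol in eight cases of ten; a barrier by itself moves by 4.8 kcal/mol in the median, at least twice as far as a gap (0.3 kcal/mol); none of these numbers says how accurate either level is.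

This pair's own move of the gap, 0.3 kcal/mol, lies within the 0.6 kcal/mol that covers eight cases of ten; the pair's order holds: the chloro member has the lower barrier at B3LYP-D3(BJ)/def2-SVP and at ωB97M-V/def2-TZVP.

How often such an estimate holds was counted on some computed cases of the class; for further cases it may hold less often.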